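I start with what is drawn. The reactant is `C[c:5]1[cH:2][nH][c:8](O)[c:4]1O`, a five-membered ring with one nitrogen. C8 and C2 are the two carbons next to that nitrogen. C8 carries a hydroxy group. C2 carries a hydrogen. C4 sits beside C8 and has the second hydroxy group. C5 sits between C4 and C2 and bears the methyl group.

Now the product, `C[C:5]1=[C:4](O)[C:8]2(O)N[CH:2]12`. One bond is new: C8-C2 forms. That gives a three-membered ring of the nitrogen, C8 and C2. It also gives a four-membered ring of C5, C4, C8 and C2. The two rings share the new bond. The one double bond left in the drawing lies between C4 and C5. Nothing enters and nothing leaves. I label the whole change for myself: `C[c:5]1[c:4](O)[c:8](O)[nH][cH:2]1>>C[C:5]1=[C:4](O)[C:8]2(O)N[CH:2]12`.

What would one say from the structures alone? The forecaster reasoned that the delocalisation of the nitrogen lone pair over the ring would be destroyed along the way. It reasoned that two small fused rings would place the product high above the reactant. The forecaster argued that the ring closure would have to run in the rotational sense that the ground-state orbitals disfavour, so that the crossing should gain no smooth overlap. The hydroxy and methyl groups were expected to compensate only slightly. A costly barrier was therefore expected. The forecaster concluded that the transition state should look like the product, with C8 and C2 close to their final separation. It also expected a single crossing with no plateau between.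

I fix my conventions before any number: the level is B3LYP-D3(BJ)/def2-SVP in the gas phase and the energies are given in electronic energy, unless something else is named; a barrier is counted from the minimum at the reactant end of the path. And for the bonds, the bond orders are of Wiberg's kind, in the IAO basis.

Now I walk the path and keep my eye on the gap between C8 and C2. I pick a point in the middle of the stretch: at 47% of the stretch of the path in which the bonds change the electronic energy at B3LYP-D3(BJ)/def2-SVP in the gas phase is 92.5 kcal/mol above the minimum at the reactant end of the path, with C8-C2 at 1.91 Å (bond order 0.57). Where has C8-C2 reached the midpoint of its change? In the calculation, C8-C2 reaches half of its change at 40% of the stretch of the path in which the bonds change.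

Next I want the end of the stretch, where the bicycle is closed. There, at 99% of the stretch of the path in which the bonds change the electronic energy at B3LYP-D3(BJ)/def2-SVP in the gas phase is 76.6 kcal/mol above the minimum at the reactant end of the path, with C8-C2 at 1.54 Å (bond order 0.88).

Where is the top between these ends? The computed path says that the transition state comes at 31% of the stretch of the path in which the bonds change. On the position, the blind forecast that the transition state would be late does not hold: judged by how far the bond changes have come, the transition state is central.

Do the four changing bonds move in separate phases? The forecast that the path would run in one stage holds: along the path the bonds change in one stage.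

That leaves the height. The path's own top gives a barrier in electronic energy above the minimum at the reactant end of the path at B3LYP-D3(BJ)/def2-SVP in the gas phase that comes to 93.4 kcal/mol. A single-point energy on the same geometries yields a barrier in electronic energy above the minimum at the reactant end of the path at ωB97M-V/def2-TZVP//B3LYP-D3(BJ)/def2-SVP in the gas phase that comes to 90.9 kcal/mol. As for the number put forward beforehand, the blind forecast of 85.0 kcal/mol for the barrier in electronic energy above the minimum at the reactant end of the path at B3LYP-D3(BJ)/def2-SVP in the gas phase came out 8.4 kcal/mol too low.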